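`Cl[C:5]#[N+:8][O-:9].COC(=O)[C:6](Cl)=[CH2:7]`

Two bonds have to be made here: C5-C7 forms and O9-C6 forms. No bond is broken outright. The partners are `Cl[C:5]#[N+:8][O-:9]`, a chain of carbon, nitrogen and oxygen with a chlorine on C5 and a formal negative charge on O9, and `COC(=O)[C:6](Cl)=[CH2:7]`, an alkene whose C6 carries both a chlorine and the methyl ester group, while C7 is a plain methylene end. The product is `COC(=O)[C@:6]1(Cl)[O:9][N:8]=[C:5](Cl)[CH2:7]1`.

Reading the drawings, C5 joins the methylene carbon C7, and O9 joins the substituted carbon C6. That closes a five-membered ring made of C5, N8, O9, C6 and C7. Inside it, the C5-N8 triple bond of the starting chain is drawn as a double bond in the product, and C7-C6 drops to a single bond. C6 ends up as a carbon with four different neighbours: chlorine, the ester group, O9 and C7.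

That leaves several things open. Do the two new bonds close in the same motion, or does one of them trail the other? Where along the path does the top of the hill sit? How high is it? And what do the two new bonds look like once the ring is all but closed?

Two conventions are needed for following the path. On energies, unless something else is named, an energy here is an electronic energy at B3LYP-D3(BJ)/def2-SVP in the gas phase, and a barrier is counted from the complex of the two partners. On bonding, bond orders are Wiberg bond orders in the IAO basis.

The place to look at to begin with is the top of the climb, and there the two gaps between the partners: carbon to carbon at the methylene end, oxygen to carbon at the substituted end. In the calculation, 23% into the stretch of the path in which the bonds change, the electronic energy at B3LYP-D3(BJ)/def2-SVP in the gas phase stands at 8.8 kcal/mol above the complex of the two partners; C5-C7 is 2.21 Å long (bond order 0.27), O9-C6 is 2.55 Å long (0.13). As for the place of the saddle point, the transition state lies at 23% of the stretch of the path in which the bonds change.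

For the height of the hill, the path's own level gives a barrier of 8.8 kcal/mol in electronic energy above the complex of the two partners at B3LYP-D3(BJ)/def2-SVP in the gas phase. A second energy on the same geometry comes out as a barrier of 11.9 kcal/mol in electronic energy above the complex of the two partners at ωB97M-V/def2-TZVP//B3LYP-D3(BJ)/def2-SVP in the gas phase.

Past the top, the thing to watch is how each of the two contacts turns into a real ring bond. One question is how many stages the change takes, and the computed path says that along the path the bonds change in one stage. The other question is the sequence of the two ring closures within it. On that, along the path O9-C6 lags behind C5-C7.

What remains is the product end of the stretch. Here the interest lies in the lengths of the two ring bonds at C7 and C6, and in where the energy stands relative to the starting complex. At that end, 97% into the stretch of the path in which the bonds change, the electronic energy at B3LYP-D3(BJ)/def2-SVP in the gas phase stands at 38.8 kcal/mol below the complex of the two partners; C5-C7 is 1.51 Å long (bond order 0.99), O9-C6 is 1.56 Å long (0.85).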